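The bond to break in `O=C(C(F)(F)F)[C:4]1=[CH:9][C:7](=O)[C@@H:6]1F>>O=C(C(F)(F)F)/[C:4]([CH:9]=[C:7]=O)=[CH:6]/F` is C7-C6, and no new bond forms. C4-C6 rises to a double bond, C7-C9 rises to a double bond, and C9-C4 drops to a single bond. The ring as drawn has four atoms. One ring carbon carries the fluorine, and another carries the ketone with the trifluoromethyl group. As drawn, from left to right, this step is an electrocyclic ring opening of a cyclobutenone to a vinylketene.

What does it cost to get this ring open? And when somebody quotes one figure for that saddle point, which figure is it: which kind of energy, which method, which surroundings? How far apart do the possible answers lie?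

Anyone planning around this step needs the convention stated first. Barriers are counted from the reactant at its lowest located minimum; unless something else is named they are given in electronic energy, in the gas phase, at ωB97M-V/def2-TZVP//B3LYP-D3(BJ)/def2-SVP. The ring opening faces a barrier in electronic energy above the reactant at its lowest located minimum at ωB97M-V/def2-TZVP//B3LYP-D3(BJ)/def2-SVP in the gas phase that comes to 35.6 kcal/mol.

Now go through the kinds of energy, one at a time. With the zero-point term counted in, the calculation has a barrier in electronic energy with zero-point energy above the reactant at its lowest located minimum at ωB97M-V/def2-TZVP//B3LYP-D3(BJ)/def2-SVP in the gas phase that comes to 33.8 kcal/mol. Enthalpy comes next, with a barrier in enthalpy above the reactant at its lowest located minimum at ωB97M-V/def2-TZVP//B3LYP-D3(BJ)/def2-SVP in the gas phase that comes to 33.8 kcal/mol. The step to free energy brings a barrier in free energy (harmonic, 1 atm) above the reactant at its lowest located minimum at ωB97M-V/def2-TZVP//B3LYP-D3(BJ)/def2-SVP in the gas phase that comes to 34.0 kcal/mol. Treating the low modes differently gives a barrier in free energy (low modes after Grimme, 1 atm) above the reactant at its lowest located minimum at ωB97M-V/def2-TZVP//B3LYP-D3(BJ)/def2-SVP in the gas phase that comes to 33.9 kcal/mol. The standard state of a free energy for a dissolved compound is the reference concentration to which every species is referred. On that basis the harmonic treatment shows a barrier in free energy (harmonic, 1 M) above the reactant at its lowest located minimum at ωB97M-V/def2-TZVP//B3LYP-D3(BJ)/def2-SVP in the gas phase that comes to 34.0 kcal/mol. The low-mode treatment shows a barrier in free energy (low modes after Grimme, 1 M) above the reactant at its lowest located minimum at ωB97M-V/def2-TZVP//B3LYP-D3(BJ)/def2-SVP in the gas phase that comes to 33.9 kcal/mol.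

Now hold the geometries fixed and change the method alone. On the geometries optimised at B3LYP-D3(BJ)/def2-SVP, the saddle point's and those of the minima on both sides, the barrier in electronic energy above the reactant at its lowest located minimum in the gas phase comes to 31.5 kcal/mol at B3LYP-D3(BJ)/def2-SVP, 34.7 kcal/mol at M06-2X/6-311+G(d,p), 35.3 kcal/mol at M06-2X/6-31G(d), 36.7 kcal/mol at ωB97X-D/def2-SVP and 35.6 kcal/mol at ωB97M-V/def2-TZVP. Each of the other methods can also be set against the one that produced the geometries. Taking them in turn, in electronic energy in the gas phase, the change from B3LYP-D3(BJ)/def2-SVP to M06-2X/6-311+G(d,p)//B3LYP-D3(BJ)/def2-SVP raises the barrier, counted from the reactant at its lowest located minimum, by 3.2 kcal/mol. Next, in electronic energy in the gas phase, the change from B3LYP-D3(BJ)/def2-SVP to M06-2X/6-31G(d)//B3LYP-D3(BJ)/def2-SVP raises the barrier, counted from the reactant at its lowest located minimum, by 3.8 kcal/mol. And in electronic energy in the gas phase, the change from B3LYP-D3(BJ)/def2-SVP to ωB97X-D/def2-SVP//B3LYP-D3(BJ)/def2-SVP raises the barrier, counted from the reactant at its lowest located minimum, by 5.2 kcal/mol.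

The final variation puts a continuum around the molecule, with two models for each of two solvents. For the first solvent, going from the gas phase to a conductor-like polarizable continuum model of acetonitrile at B3LYP-D3(BJ)/def2-SVP, in electronic energy, raises the barrier, counted from the reactant at its lowest located minimum, by 1.8 kcal/mol. With its other model, going from the gas phase to the SMD (solvation model based on density) continuum model of acetonitrile at B3LYP-D3(BJ)/def2-SVP, in electronic energy, raises the barrier, counted from the reactant at its lowest located minimum, by 2.7 kcal/mol. For the second solvent, going from the gas phase to a conductor-like polarizable continuum model of toluene at B3LYP-D3(BJ)/def2-SVP, in electronic energy, moves the barrier, counted from the reactant at its lowest located minimum, by 1.0 kcal/mol, which counts as about the same. With its other model, going from the gas phase to the SMD (solvation model based on density) continuum model of toluene at B3LYP-D3(BJ)/def2-SVP, in electronic energy, raises the barrier, counted from the reactant at its lowest located minimum, by 1.7 kcal/mol.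

Where does the step lead? The step has a reaction energy in electronic energy between the minima at the two ends of the path at B3LYP-D3(BJ)/def2-SVP in the gas phase that comes to -11.6 kcal/mol. The path shows a reaction energy in electronic energy between the minima at the two ends of the path at ωB97M-V/def2-TZVP//B3LYP-D3(BJ)/def2-SVP in the gas phase that comes to -7.1 kcal/mol.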